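A: Before anything moves, what stays the same on both sides?

B: The stereocentre does. That carbon holds one hydrogen, a dichlorophenyl ring and an alkenyl chain that ends in a phenyl ring. The trifluoromethyl group sits on that phenyl ring, on the carbon next to the one joined to the chain. The alkene inside that chain stays intact, and the ring ligand stays on copper as well.

A: Then let me see the step.

B: Here is the copper hydride alkene complex, on its way to the alkyl copper complex: `[CuH:3]<-1(<-[CH:4]([C@H](/C=C/c2ccccc2C(F)(F)F)c2ccc(cc2Cl)Cl)=[CH2:1]1)<-[C]1N(c2c(cccc2C)C)C=CN1c1c(cccc1C)C>>[Cu:3](<-[C]1N(C=CN1c1c(cccc1C)C)c1c(C)cccc1C)[CH2:1][CH2:4][C@H](/C=C/c1ccccc1C(F)(F)F)c1c(Cl)cc(cc1)Cl`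

A: What sits on the metal at the start?

B: H3 is attached directly to Cu3, and the terminal alkene C1-C4 lies side-on against the metal. The ligands on Cu3 at the start include a dixylyl imidazolylidene carbene.

A: What is this step called?

B: What happens here is an insertion of an alkene into a copper-hydrogen bond that leaves copper on the end carbon.

A: Which atoms take part?

B: As drawn, C4-H3 forms while Cu3-H3 and Cu3-C4 break. In the end form, C4 stands as a methylene group between C1 and the stereocentre.

A: Can copper land on C4 instead?

B: The direction of addition was set by the drawing and not found by the calculation, and the direction with Cu3 on C4 is not told here.

A: Can the alkene in the chain react in place of the terminal one?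

B: No other reactive group of the molecule was tried.

A: Which spin state does the complex carry?

B: The complex was taken as a singlet throughout.

A: And what lies behind the shapes and energies?

B: The origin of the energies and coordinates is a neural network potential named OrbMol v2; the potential was trained to reproduce ωB97M-V/def2-TZVPD, and a small network, taught at that level on copper hydride insertions that leave copper on the inner carbon and on like steps at other metals, but on none that leave copper on the end carbon, corrected both geometries and energies.

A: Start with the bonds on the metal, then.

B: Cu3-H3 goes from 1.57 Å at the outset to 1.62 Å at the top. Cu3-C4 is 2.03 Å at the outset and 2.04 Å at the top.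

A: And the bond being made?

B: C4-H3 is 1.59 Å at the top.

A: What about the alkene carbons themselves?

B: At the outset C4-C1 is 1.38 Å, at the top 1.44 Å.

A: And the shape at the finish?

B: No bond lengths are given for the end, as too few were checked.

A: Now the energies.

B: The measure is gas-phase electronic energy, from the starting form. The forward path takes a climb of 15.4 kcal/mol to the saddle point. The path started from a single starting conformer.

A: Where does the path end up?

B: The step ends 19.7 kcal/mol below its start. The alkyl copper complex then faces a return barrier of 35.1 kcal/mol.

A: Is the motion of H3 counted in those energies?

B: Zero-point energy is not part of the electronic energies, and a hydrogen moves in this step.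

A: And the rest of the cycle?

B: The remaining steps of the cycle were not calculated.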